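The first thought on seeing the structures is of an alkene and a carbon-carbon single bond that exchange partners, `[H]/N=[CH:5]/[C:7](=O)O.C[C:4](C)=[CH2:2]>>[H]/N=[CH:5]/[C:4](C)(C)[CH2:2][C:7](=O)O`. Partner A is `[H]/N=[CH:5]/[C:7](=O)O`, which bears C5 and C7, and partner B is `[CH2:2]=[C:4](C)C`, which bears C2 and C4. In partner A the imine carbon C5 is joined to the carboxyl carbon C7. In partner B the double bond runs from the methylene carbon C2 to C4, which carries two methyl groups. Comparing the two sides of the arrow, C7-C5 breaks, C4-C5 and C2-C7 form, and C4-C2 drops to a single bond. In the new molecule the imine carbon hangs on C4, and C2 links C4 to the carboxyl group.

The forecaster reasoned that this was a formal insertion of the alkene into the bond between C5 and C7. It reasoned that two new single bonds would replace one single bond and one pi bond through a four-center cyclic array. Such an exchange, with both components reacting suprafacially, should have no favorable orbital phasing. The forecaster concluded that the barrier should stand above those of ordinary pericyclic reactions, in the range where carbon-carbon single bonds would be nearly homolyzed. Some help was expected from the groups present. The imine should stabilize a developing radical or carbanion-like center at C5, and the carboxyl group should stabilize charge or spin at C7. The two methyl groups were thought to make C4 the carbon best able to tolerate positive character. The forecaster expected the barrier to stay in that range even with this polarization. The transition state of a four-center exchange was expected to sit roughly midway. The breaking C7-C5 should be stretched, and the forming C4-C5 should still be long since C4 would be a tertiary carbon. The forecaster concluded that the transition state would be central.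

The calculation now takes over, and the height of the climb is the opening question. The level is ωB97M-V/def2-TZVP//B3LYP-D3(BJ)/def2-SVP in the gas phase and the energies are given in electronic energy, unless something else is named; a barrier is counted from the separated molecules. The calculation gives a 65.2 kcal/mol barrier in electronic energy above the separated molecules at B3LYP-D3(BJ)/def2-SVP in the gas phase. Next to it stands a 69.4 kcal/mol barrier in electronic energy above the separated molecules at ωB97M-V/def2-TZVP//B3LYP-D3(BJ)/def2-SVP in the gas phase. The blind forecast of 55.0 kcal/mol for the barrier in electronic energy above the separated molecules at ωB97M-V/def2-TZVP//B3LYP-D3(BJ)/def2-SVP in the gas phase lies 14.4 kcal/mol under the calculated value.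

Where does the energy of the climb go? It divides into the distortion of each partner and the interaction between them. The 64.0 kcal/mol of electronic energy to distort partner A, the 17.1 kcal/mol of electronic energy to distort partner B and the electronic interaction energy of -15.9 kcal/mol between them add up to the barrier of 65.2 kcal/mol in electronic energy above the separated molecules at B3LYP-D3(BJ)/def2-SVP in the gas phase. What of the charge carried by the two molecules? Bond orders are Wiberg bond orders in the IAO basis and charges are IAO charges, at B3LYP-D3(BJ)/def2-SVP. Partner A has taken up 0.40 e of charge at the transition state, and partner B has given up 0.40 e of charge at the transition state.

The geometry of the saddle point is the next subject. Take the bond that joins the imine carbon to the alkene: the optimised structure has C4-C5 at 2.32 Å at the transition state. The forecast of 2.20 Å for C4-C5 is 0.12 Å shorter than the calculated value and counts as a hit. For the breaking bond the path runs from C7-C5 at 1.52 Å at the reactant end of the path to C7-C5 at 1.71 Å at the transition state. The forecast of 2.15 Å for C7-C5 is 0.44 Å longer than the calculated value. The bond that joins the methylene carbon to the carboxyl carbon remains, and it stands at C2-C7 at 1.63 Å, on the way to C2-C7 at 1.51 Å at the product end of the path.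

How far has each bond come? Lengths alone leave that open, and bond orders take up the question. The optimised structure has a bond order of 0.17 for C4-C5 at the transition state, a bond order of 0.75 for C2-C7 and a bond order of 0.67 for C7-C5. The alkene bond carries a bond order of 1.14 for C4-C2. Expressed as progress, C4-C5 stands at 17% of its change in bond order, and C2-C7 stands at 77% of its change in bond order. For the breaking bond, C7-C5 stands at 29% of its change in bond order. As for the sequence, along the path C2-C7 changes before C4-C5, and along the path C2-C7 changes before C7-C5. Along the path the bonds change in one stage, with a synchronicity of 0.56 at the transition state. The three forming and breaking bonds have made 41% of their change in bond order on average at the transition state. The blind forecast that the transition state would be central holds: the saddle point is central.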